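`C[C:5](=[S:6])[O:9][c:3]1ccc(-c2ccoc2)cc1`

Two bonds at the ring carbon C3 carry this case: C3-S6 forms and C3-O9 breaks in `C[C:5](=[S:6])[O:9][c:3]1ccc(-c2ccoc2)cc1>>C[C:5]([S:6][c:3]1ccc(-c2ccoc2)cc1)=[O:9]`. The step drawn here, read from left to right, is a 1,3 shift of an aryl group from oxygen to sulfur in O-aryl thiono compounds. In the reactant, C5 bears the methyl group, holds S6 by a double bond and O9 by a single bond, and O9 joins C5 to C3 of a benzene ring. That ring carries, opposite O9, a five-membered ring with one oxygen atom, drawn alike on both sides of the arrow. In the product, S6 joins C5 to C3. O9-C5 rises to a double bond, and C5-S6 drops to a single bond.

How high is the saddle point between these two structures? What energy separates reactant and product? And how far do those numbers differ from level to level? The structures behind the answers are the saddle point and the minima on both sides, optimised at B3LYP-D3(BJ)/def2-SVP in the gas phase, and every other level discussed here is a single point on them. The discussion stays with these levels and this one saddle point.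

The setting, unless another is named: electronic energy, B3LYP-D3(BJ)/def2-SVP, the gas phase, with a barrier measured from the reactant at its lowest located minimum. For the climb from the reactant to the saddle point, the calculation finds a barrier of 42.0 kcal/mol at B3LYP-D3(BJ)/def2-SVP in the gas phase, in electronic energy, above the reactant at its lowest located minimum. Between the two ends of the path, the same optimised structures give a reaction energy of -11.2 kcal/mol at B3LYP-D3(BJ)/def2-SVP in the gas phase, in electronic energy, between the reactant and the product, each at its lowest located minimum.

Single points come next, taken one level at a time. For the barrier, the first single point supplies a barrier of 41.9 kcal/mol at B3LYP/6-31G(d)//B3LYP-D3(BJ)/def2-SVP in the gas phase, in electronic energy, above the reactant at its lowest located minimum. In electronic energy in the gas phase, the change from B3LYP-D3(BJ)/def2-SVP to B3LYP/6-31G(d)//B3LYP-D3(BJ)/def2-SVP moves the barrier, counted from the reactant at its lowest located minimum, by 0.1 kcal/mol: the two values count as about the same. On this set of structures its reaction energy comes to a reaction energy of -10.1 kcal/mol at B3LYP/6-31G(d)//B3LYP-D3(BJ)/def2-SVP in the gas phase, in electronic energy, between the reactant and the product, each at its lowest located minimum.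

The last single point supplies, for the barrier, a barrier of 46.2 kcal/mol at M06-2X/6-311+G(d,p)//B3LYP-D3(BJ)/def2-SVP in the gas phase, in electronic energy, above the reactant at its lowest located minimum. Its reaction energy stands at a reaction energy of -11.0 kcal/mol at M06-2X/6-311+G(d,p)//B3LYP-D3(BJ)/def2-SVP in the gas phase, in electronic energy, between the reactant and the product, each at its lowest located minimum. In electronic energy in the gas phase, the change from B3LYP-D3(BJ)/def2-SVP to M06-2X/6-311+G(d,p)//B3LYP-D3(BJ)/def2-SVP raises the barrier, counted from the reactant at its lowest located minimum, by 4.2 kcal/mol.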